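`C/[N:8]=[N+:6](\C)[N-:5]C.C1[CH:2]=[CH:9]1>>C[N:8]1[N:6](C)[N:5](C)[C@H:9]2C[C@@H:2]12`

`C/[N:8]=[N+:6](\C)[N-:5]C1CC1.C1[CH:2]=[CH:9]1>>C[N:8]1[N:6](C)[N:5](C2CC2)[C@H:9]2C[C@@H:2]12`

As drawn, from left to right, either reaction is a 1,3-dipolar cycloaddition of an azimine to an alkene.

The single change between the two structures lies on N5: the methyl member carries a methyl group there, and the cyclopropyl member carries a cyclopropyl group, attached through one of its ring carbons. The rest of the drawing is common to both. The azimine is an open chain of three nitrogens, with N8 doubly bonded to N6 and N6 singly bonded to N5; N6 bears a formal positive charge and N5 a formal negative charge. N8 and N6 each carry a methyl group. The alkene is cyclopropene, a three-membered ring made of the C2-C9 double bond and one methylene carbon. In both members two bonds form, N8-C2 and N5-C9, and no bond breaks as drawn. N8-N6 drops to a single bond. C2-C9 drops to a single bond. The changed group stands directly on N5, an atom that gains a bond. Each product is a neutral bicycle: a saturated five-membered ring of N8, N6, N5, C9 and C2, fused along C2-C9 to the three-membered ring, with one substituent on each nitrogen.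

Both members' barriers are counted from the separated molecules; no structure is optimised anew for the other kind of energy: geometries and harmonic frequencies are those of B3LYP-D3(BJ)/def2-SVP; gaps of 1.0 kcal/mol or less are left uncalled; all barriers here come from one level, B3LYP-D3(BJ)/def2-SVP, in the gas phase; the free energies are for 298.15 K, each molecule taken as an ideal gas at 1 atm; from two separated molecules a barrier in free energy also counts the free motion that is lost when the two move as one at the saddle point, which the electronic energy leaves out. The methyl member's barrier stands at 8.4 kcal/mol and the cyclopropyl member's at 5.6 kcal/mol in electronic energy; between the two lies a gap of 2.8 kcal/mol, the cyclopropyl member being the lower. In free energy the barrier is 21.6 kcal/mol for the methyl member and 19.2 kcal/mol for the cyclopropyl member: the two lie 2.4 kcal/mol apart, and the cyclopropyl member has the lower barrier. The change from electronic energy to free energy moves the methyl member's barrier by +13.2 kcal/mol and the cyclopropyl member's by +13.6 kcal/mol; taken as the cyclopropyl member's barrier less the methyl member's, the gap is -2.8 kcal/mol in electronic energy and -2.4 kcal/mol in free energy, a move of 0.4 kcal/mol. Over 192 counted pairs, made of 165 reactions of this class, by size, the median move is 15.6 kcal/mol for a barrier and 0.5 kcal/mol for a gap, and eight gaps of ten move by 0.9 kcal/mol or less; where the gap is called in electronic energy, in 120 pairs, the order holds in free energy in 101, turns in none and is too close to call in 19; this pair is among those counted. Should a further pair of this class come up, the gap in free energy is estimated as the gap in electronic energy, plus or minus 0.9 kcal/mol in eight cases of ten; the barriers themselves move at least twice as far: 15.6 kcal/mol in the median against 0.5 kcal/mol; these numbers leave aside how near the harmonic treatment comes to the truth. The gap of this pair moves by 0.4 kcal/mol, which lies within the 0.9 kcal/mol that covers eight cases of ten; the cyclopropyl member has the lower barrier in electronic energy and in free energy alike: the order holds.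

How often such an estimate holds was counted on some computed cases of the class; for further cases it may hold less often.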